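`C/[N:3]=[N+:5](\C)[N-:9]C(=O)C(F)(F)F.C[C:8](C)=[CH2:4]`

The ring in which the bonds change has five atoms, N3, N5, N9, C8 and C4, and the reaction as drawn brings them from two molecules into one: `C/[N:3]=[N+:5](\C)[N-:9]C(=O)C(F)(F)F.C[C:8](C)=[CH2:4]>>C[N:3]1[N:5](C)[N:9](C(=O)C(F)(F)F)[C:8](C)(C)[CH2:4]1`.

As drawn, from left to right, this step is a 1,3-dipolar cycloaddition of an azimine to an alkene.

Which molecule brings which atoms? The azimine `C/[N:3]=[N+:5](\C)[N-:9]C(=O)C(F)(F)F` brings the chain of N3, N5 and N9, and the alkene `C[C:8](C)=[CH2:4]` brings C4 and C8.

What sits at the reacting atoms? In the azimine, N3 and N5 each carry a methyl group, and N3-N5 is drawn as a double bond. N5 bears the formal positive charge. N9 bears the formal negative charge and carries the trifluoroacetyl group. In the alkene, C4 is the methylene end of the double bond C4-C8, and C8 is its other end, with two methyl groups.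

Which bonds are new on the product side? The product is `C[N:3]1[N:5](C)[N:9](C(=O)C(F)(F)F)[C:8](C)(C)[CH2:4]1`. N3-C4 forms at the methylene end, and N9-C8 forms at the carbon with the two methyl groups.

Which bonds are gone? As drawn, no link between two of these atoms is lost outright. N3-N5 drops to a single bond, and C4-C8 drops to a single bond.

What becomes of the formal charges? The product is drawn as one neutral molecule, with neither charge left on N5 or N9.

A reaction energy here is the product side's energy less the reactant side's, taken between the separate, relaxed molecules of the two sides; in this class two molecules become one; the geometries, the harmonic frequencies and the energies all come from one level, B3LYP-D3(BJ)/def2-SVP in the gas phase; each species counts as an ideal gas at 1 atm, 298.15 K. In electronic energy the reaction energy is -46.5 kcal/mol, in free energy -26.5 kcal/mol: this step's correction comes to +20.0 kcal/mol. +16.6 kcal/mol is the entropy term by itself: two freely moving molecules have become one, which trades translation and rotation for vibration; the remaining +3.4 kcal/mol of the correction comes from zero-point energy and thermal enthalpy. Over all 22,021 computed steps in which two molecules become one, whatever their class, none larger than 28 non-hydrogen atoms, the corrections centre on a median of +18.1 kcal/mol, with four in five between +16.1 kcal/mol and +19.7 kcal/mol; for a step whose class is not counted, that gives: electronic reaction energy plus 18.1 kcal/mol, margin 2.0 kcal/mol. That margin comes from the classes counted, most of them cycloadditions, and does not hold for every class: many steps that join two molecules add only about 15 kcal/mol. Within the class, over 232 counted steps, the correction has its median at +19.0 kcal/mol; +17.4 kcal/mol to +19.8 kcal/mol holds four of five; this step lies over that range. The class's rule gives a further step's reaction energy in free energy as its electronic reaction energy plus 19.0 kcal/mol, give or take 1.6 kcal/mol, as far as that range reaches from the median; it is the correction's spread that the margin measures: how accurate the reaction energy is at this level is another matter. For this step the coarser estimate is -28.4 kcal/mol, the computed value -26.5 kcal/mol: 1.9 kcal/mol away, inside the coarser rule's margin of 2.0 kcal/mol. The class's rule on this step: -46.5 kcal/mol plus 19.0 kcal/mol gives -27.5 kcal/mol, 1.0 kcal/mol from the computed -26.5 kcal/mol, inside the class's margin of 1.6 kcal/mol; of the two the class's rule lands nearer; since the class's margin is the longer side of the class's range, a step beyond the end nearer the median can still lie inside that margin.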